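Start with the groups that the drawing puts around its five-membered ring: `COC(=O)[C:1]1=[C:5](F)[N:4](C)[C:2](=[O:10])[C:3]1=[O:8]>>COC(=O)[C:1](/[C:5](F)=[N:4]/C)=[C:3]=[O:8].[C-:2]#[O+:10]`. As drawn, from left to right, this step is a loss of carbon monoxide from a pyrrole-2,3-dione to an imidoylketene. What sits at the reacting atoms? You find a methyl group on N4, and its ring neighbour C5 carries a fluorine. C1, bonded to C5 by the ring's carbon-carbon double bond, carries the methyl ester group. C2 and C3 are bonded to each other, and each is a ring carbonyl carbon, with O10 on C2 and O8 on C3. Which bonds are gone on the right? N4-C2 breaks and C2-C3 breaks, which opens the ring and frees C2 with its oxygen. You now have two molecules: an open-chain imidoylketene and carbon monoxide, the latter drawn with a negative charge on C2 and a positive charge on O10. C2-O10 is a double bond on the left and a triple bond on the right. And what is new in the open chain? N4-C5 rises to a double bond, C1-C5 drops to a single bond, and C3-C1 rises to a double bond. C3 carries double bonds to both C1 and O8. One set of geometries, optimised at B3LYP-D3(BJ)/def2-SVP, serves both levels; all energies are electronic energies in the gas phase; reaction energies are differences between the separate, relaxed molecules of the two sides. At B3LYP/def2-SVP this step's reaction energy is 27.2 kcal/mol; at B3LYP-D3(BJ)/def2-SVP it is 31.3 kcal/mol; the shift is +4.1 kcal/mol. For this class (226 counted steps), the shift has its median at +3.9 kcal/mol; +3.4 kcal/mol to +4.2 kcal/mol holds eight of ten; this step, one of those counted, lies inside that span. For a further step of this class, add 3.9 kcal/mol to its reaction energy at B3LYP/def2-SVP to estimate the one at B3LYP-D3(BJ)/def2-SVP, usually to within 0.5 kcal/mol (how far that span reaches from its median); the margin is on the shift between the two levels alone, not on how accurate either level is. Applied to this step, the rule turns 27.2 kcal/mol into 31.1 kcal/mol (plus 3.9 kcal/mol); the calculation at B3LYP-D3(BJ)/def2-SVP has 31.3 kcal/mol; the two values lie 0.2 kcal/mol apart, inside the margin.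

How often such an estimate holds was counted on some computed cases of the class; for further cases it may hold less often.

With the geometries unchanged, a better level, ωB97M-V/def2-TZVP, gives this step a reaction energy of +21.6 kcal/mol.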